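`CC(C)(C)[C:9](/[CH:3]=[N:2]/C)=[CH:6]/[O:5][C:4](C)=O>>CC(C)(C)/[C:9](=[CH:3]/[N:2](C)[C:4](C)=O)[CH:6]=[O:5]`

`C/[N:2]=[CH:3]/[C:9]([N+](=O)[O-])=[CH:6]\[O:5][C:4](C)=O>>C[N:2](/[CH:3]=[C:9](/[N+](=O)[O-])[CH:6]=[O:5])[C:4](C)=O`

The two reactions shown share their class: either one, taken from left to right as drawn, is a 1,5-shift of an acyl group from oxygen to nitrogen.

The single change between the two structures: the group on C9, which is tert-butyl in the tert-butyl member and nitro in the nitro member. On the left of each member stands an enol ester that also carries an imine. N2, with its methyl group, is double-bonded to C3; C3 is single-bonded to C9; C9 is double-bonded to C6; C6 holds O5; and O5 carries C4, the carbonyl carbon of the acetyl group. On the right stand an aldehyde at C6 and an amide at N2, with C4 now bonded to N2, and the two ends are linked through a carbon-carbon double bond. The bond changes are the same in both members. N2-C4 forms and O5-C4 breaks. N2-C3 drops to a single bond, C3-C9 rises to a double bond, C9-C6 drops to a single bond, and C6-O5 rises to a double bond. The varied group sits on C9 on both sides. That places it directly on an atom whose two chain bonds change, next to C3 and C6, and two bonds away from N2 and from O5, the atoms where the bonds to C4 form and break.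

Which member has the lower, that is the more negative, reaction energy is said only for differences above 1.0 kcal/mol; the same structures, those optimised in the gas phase, are used in both media; a reaction energy is, for both members, the difference between the reactant and the product, each at its lowest located minimum, left-hand side subtracted from right-hand side; neither the kind of energy nor the level changes: each number is an electronic reaction energy at B3LYP-D3(BJ)/def2-SVP.

In the gas phase the tert-butyl member shows a reaction energy of -6.2 kcal/mol, the nitro member one of -14.1 kcal/mol; the two differ by 7.9 kcal/mol, with the nitro member the lower.

Taken in a conductor-like polarizable continuum model of acetonitrile, the reaction energy is -8.9 kcal/mol in the tert-butyl member's case and -16.8 kcal/mol in the nitro member's, so that the nitro member lies 7.9 kcal/mol lower.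

On paper, the nitro member's reaction forwards and the tert-butyl member's backwards add up to an exchange, whose energy is the nitro member's reaction energy less the tert-butyl member's.

Putting the conductor-like model of acetonitrile in place of the gas phase shifts the tert-butyl member's reaction energy by -2.7 kcal/mol and the nitro member's by -2.7 kcal/mol: the difference stays at -7.9 kcal/mol, the same to the tenth.

For this class the count runs over 168 pairs, which draw on 147 reactions: a reaction energy shifts by 2.0 kcal/mol in the median, a difference by 1.1 kcal/mol (sizes only); eight in ten differences change by 2.2 kcal/mol at most; a lower member can be named in the gas phase in 107 pairs: in the conductor-like model of acetonitrile the same member is lower in 82, the other in 2, and the call is too close in 23; this pair was itself counted.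

Given a further pair from this class, the difference in the conductor-like model of acetonitrile can be put equal to the one in the gas phase, a rule that is off by 2.2 kcal/mol or less eight times out of ten; the lower member stays the lower in 82 of 107 pairs that can be ranked; one reaction energy alone shifts by 2.0 kcal/mol in the median, more than the 1.1 kcal/mol of a difference but short of double; the counts compare one setting with the other and give no verdict on the continuum model.

The rule holds exactly here: the difference is the same to the tenth at both settings; the nitro member stays the lower member, in the gas phase and in the conductor-like model of acetonitrile.

How often such an estimate holds was counted on some computed cases of the class; for further cases it may hold less often.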